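`Br[C:3]#[N+:9][O-:1].CCO[C:7]1=[CH:2]C(=O)CCC1`

Notes to self on this step, so I can rebuild it from the drawing alone. The five atoms C3, N9, O1, C7 and C2 form the ring in which the bonds change: three come from the molecule with the bromine, two from the cyclic ketone. The whole reaction as drawn: `Br[C:3]#[N+:9][O-:1].CCO[C:7]1=[CH:2]C(=O)CCC1>>CCO[C@@:7]12CCCC(=O)[C@@H:2]1[C:3](Br)=[N:9][O:1]2`. As drawn, from left to right, this step is a 1,3-dipolar cycloaddition of a nitrile oxide to an alkene.

Now the partners, atom by atom. In `[O-:1][N+:9]#[C:3]Br` the bromine sits on C3, C3 is triply bonded to N9, and N9 carries O1; the formal charges are plus on N9 and minus on O1. In `CCO[C:7]1=[CH:2]C(=O)CCC1` there is a six-membered carbon ring with a double bond between C7 and C2. C7 carries the ethoxy group, C2 carries one hydrogen and is bonded to the ketone carbon, and three methylene groups link the ketone carbon back to C7.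

Two bonds form, C3-C2 and O1-C7. C2-C7 drops to a single bond, and C3-N9 is drawn triple in the reactant and double in the product. In `CCO[C@@:7]12CCCC(=O)[C@@H:2]1[C:3](Br)=[N:9][O:1]2` a new five-membered ring shares C2-C7 with the old six-membered ring. C7 now holds both the ethoxy oxygen and O1, while the bromine stays on C3.

Conventions for these notes: energies are given in electronic energy at B3LYP-D3(BJ)/def2-SVP in the gas phase and a barrier is counted from the complex of the two partners, unless something else is named. Bond orders are Wiberg bond orders in the IAO basis.

On to the path, with the eye on C3 and C2, and on O1 and C7: 3% of the way along the stretch of the path in which the bonds change, the electronic energy at B3LYP-D3(BJ)/def2-SVP in the gas phase lies 7.0 kcal/mol above the complex of the two partners; C3-C2 measures 2.53 Å (bond order 0.07), O1-C7 measures 2.67 Å (0.05).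

How high is the climb? The calculation puts it at a barrier of 10.2 kcal/mol above the complex of the two partners, in electronic energy at B3LYP-D3(BJ)/def2-SVP in the gas phase, next to a barrier of 13.3 kcal/mol above the complex of the two partners, in electronic energy at ωB97M-V/def2-TZVP//B3LYP-D3(BJ)/def2-SVP in the gas phase.

Where on the stretch does the transition state lie? The transition state comes at 23% of the stretch of the path in which the bonds change.

And how far have the two forming bonds come there, on average? The two forming bonds have made 21% of their change in bond order at the transition state, on average: by that measure (under 40% early, over 60% late) it is early; where it lies on the way, in per cent of the stretch, is another measure.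

Do C3-C2 and O1-C7 change together or one after the other? Along the path C3-C2 changes before O1-C7.

Where does each of them reach the midpoint of its change? C3-C2 is half changed at 38% of the stretch of the path in which the bonds change, and O1-C7 is half changed at 62% of that stretch. Along the path the bonds change in one stage.

Look once more at C3-C2 and O1-C7: 77% of the way along the stretch of the path in which the bonds change, the electronic energy at B3LYP-D3(BJ)/def2-SVP in the gas phase lies 19.8 kcal/mol below the complex of the two partners; C3-C2 measures 1.57 Å (bond order 0.92), O1-C7 measures 1.91 Å (0.58). At 77% of that stretch the path is not yet at its end: the energy there lies 17.8 kcal/mol above the minimum at the product end of the path. The step as a whole comes to a -37.6 kcal/mol reaction energy between the minima at the two ends of the path, in electronic energy at B3LYP-D3(BJ)/def2-SVP in the gas phase. With the geometries unchanged, a better level, ωB97M-V/def2-TZVP, gives this step a reaction energy of -48.5 kcal/mol.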